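Which bonds are made and broken in `C[C:2](=O)[O:9]/[CH:3]=[N:6]/c1ccc(Br)cc1>>C[C:2](=O)[N:6](c1ccc(Br)cc1)[CH:3]=[O:9]`, and between which atoms? As drawn, from left to right, this step is a Mumm rearrangement. The bond to be made is N6-C2, and the bond to be broken is O9-C2. Both bonds belong to one carbon: C2 passes from O9 to N6. The reactant is an open chain in which C2, a carbonyl carbon bearing a methyl group and a doubly bonded oxygen, is joined through O9 to C3. C3 carries one hydrogen and stands in a double bond to N6, and N6 holds a para-bromophenyl group. In this reactant O9 has two neighbours, C2 and C3, and N6 has two neighbours, C3 and a ring carbon. The atoms O9 and C3 lie between C2 and N6, and the new bond joins the two ends of that four-atom chain. The product is an imide: N6 is bonded to three carbons, namely C2, C3 and the ring carbon, and C3 is a formyl carbon with O9 as its one oxygen. C3-O9 rises to a double bond, and C3-N6 drops to a single bond. The two sides are neutral isomers. The comparison is of electronic energies in the gas phase; each reaction energy is taken between the reactant and the product, each at its lowest located minimum; one set of geometries, optimised at B3LYP-D3(BJ)/def2-SVP, serves both levels. This step's reaction energy is -13.1 kcal/mol at B3LYP-D3(BJ)/def2-SVP and -11.5 kcal/mol at B3LYP-D3(BJ)/def2-TZVP; the shift is +1.6 kcal/mol. In this class, with 155 steps counted, the shift has a median of +2.1 kcal/mol, eight of ten from +1.2 kcal/mol to +2.9 kcal/mol; among those counted, this step lies inside that span. For a further step of this class, the reaction energy at B3LYP-D3(BJ)/def2-TZVP is estimated as the one at B3LYP-D3(BJ)/def2-SVP plus 2.1 kcal/mol, allowing 0.9 kcal/mol, that span's farthest reach from its median; that margin is on the change of level alone. Worked on this step, -13.1 kcal/mol plus 2.1 kcal/mol makes -11.0 kcal/mol; the value computed at B3LYP-D3(BJ)/def2-TZVP is -11.5 kcal/mol, a gap of 0.5 kcal/mol, inside the margin; without the median shift the two values lie 1.6 kcal/mol apart.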